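`C[C:2](=O)[O:6]/[CH:8]=[C:4](/CC#N)[C:1](C)=[O:3]>>C[C:2](=O)[O:3]/[C:1](C)=[C:4](/CC#N)[CH:8]=[O:6]`

`C[C:2](=O)[O:6]/[CH:8]=[C:4](/Br)[C:1](C)=[O:3]>>C[C:2](=O)[O:3]/[C:1](C)=[C:4](/Br)[CH:8]=[O:6]`

Read from left to right, both reactions drawn here are of one class: each is a 1,5-shift of an acyl group between the two oxygens of an enol ester of a 1,3-dicarbonyl compound.

Same in the cyanomethyl member and the bromo member: an atom chain O6, C8, C4, C1, O3, with the acetyl carbon C2 on O6. C2 carries a methyl group and its own carbonyl oxygen, and it is the ester carbon of the reactant. O6 sits on the enol carbon C8, which bears one hydrogen and has a double bond to C4. C4 also carries C1, a methyl ketone carbon with O3 as its carbonyl oxygen. The acetyl group shifts from O6 to O3: the O3-C2 bond forms and the O6-C2 bond breaks. C8-O6 rises to a double bond, and C1-C4 rises to a double bond. O3-C1 drops to a single bond, and C4-C8 drops to a single bond. The one group that differs sits on C4: a cyanomethyl group in the cyanomethyl member, a bromine atom in the bromo member. No bond to C4 forms or breaks. C4 is bonded to C1 and C8 and stands two bonds from O3 and from O6. Each product is an enol ester, with O3 as the ester oxygen on C1, and C8 is an aldehyde carbon with O6 as its carbonyl oxygen.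

Electronic energy and the gas phase hold for every barrier here; a barrier means, for both members, the height above the reactant at its lowest located minimum; no lower barrier is named where the two lie within 1.0 kcal/mol; one set of geometries, from B3LYP-D3(BJ)/def2-SVP, serves both levels. The barriers at M06-2X/def2-TZVP are 22.6 kcal/mol for the cyanomethyl member and 19.4 kcal/mol for the bromo member; the bromo member's is the lower by 3.2 kcal/mol. The cyanomethyl member comes to a barrier of 20.0 kcal/mol at ωB97M-V/def2-TZVP, the bromo member to one of 16.8 kcal/mol; between the two lies a gap of 3.2 kcal/mol, the bromo member being the lower. With the change of level the cyanomethyl member's barrier moves by -2.6 kcal/mol and the bromo member's by -2.6 kcal/mol; the gap, the bromo member's barrier less the cyanomethyl member's, stays at -3.2 kcal/mol: no move, to the tenth. For the 311 pairs counted in this class, which 235 reactions make up, by size, the median move is 2.3 kcal/mol for a barrier and 0.2 kcal/mol for a gap, and eight gaps of ten move by 0.4 kcal/mol or less; 170 of the pairs have a gap that is called at M06-2X/def2-TZVP: at ωB97M-V/def2-TZVP the order is kept in 158 of these, turned round in none and too close to call in 12; the count holds this pair too. When a further pair of the class is taken up, the gap at M06-2X/def2-TZVP carries over to ωB97M-V/def2-TZVP as it is, within 0.4 kcal/mol in eight cases of ten; against a gap's 0.2 kcal/mol, a barrier's own median move is 2.3 kcal/mol: twice as much or more; these numbers leave aside how near either level comes to the truth. This pair's gap moves by 0.0 kcal/mol, within the 0.4 kcal/mol that eight of ten keep; and the order stands: the lower barrier is the bromo member's at M06-2X/def2-TZVP and at ωB97M-V/def2-TZVP.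

How often such an estimate holds was counted on some computed cases of the class; for further cases it may hold less often.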